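I start with what sits on the reacting atoms in `CO/[CH:5]=[CH:2]/COC/[CH:8]=[CH:1]/[CH:6]=[CH2:4]`. C5 carries a methoxy group. C2 is joined to a methylene, then an oxygen, then another methylene, and that one is joined to C8. C8, C1, C6 and C4 make up a diene, and C4 is its free methylene end. In the product `CO[C@@H:5]1[CH2:4][CH:6]=[CH:1][C@@H:8]2COC[C@H:2]21` C4-C5 forms and C8-C2 forms. C6-C1 rises to a double bond. C4-C6 drops to a single bond. C1-C8 drops to a single bond. C5-C2 drops to a single bond. As drawn, the product has a six-membered carbon ring fused to a five-membered ring that holds the ether oxygen. The shape at the saddle point is trans.

What would one expect for the climb? The forecaster reasoned that both components are electron rich, so that the orbital match should be poor. It reasoned that the short tether would help by keeping the two ends close. The forecaster thought that the trans arrangement would stretch and twist the tether, which should push the saddle point up. For the reaction energy, the forecaster reasoned that trading two pi bonds for two sigma bonds should release much energy, and that the trans ring fusion should trim it.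

Now I need an energy, and I fix the convention: unless something else is named, an energy here is an electronic energy at ωB97M-V/def2-TZVP on geometries from B3LYP-D3(BJ)/def2-SVP in the gas phase, and a barrier is counted from the reactant at its lowest located minimum. For this saddle point I get a barrier of 33.2 kcal/mol in electronic energy above the reactant at its lowest located minimum at ωB97M-V/def2-TZVP//B3LYP-D3(BJ)/def2-SVP in the gas phase. On the height of the climb: the blind forecast of 27.0 kcal/mol for the barrier in electronic energy above the reactant at its lowest located minimum at ωB97M-V/def2-TZVP//B3LYP-D3(BJ)/def2-SVP in the gas phase was 6.2 kcal/mol too low. The two sides of the step are linked by a reaction energy in electronic energy between the separate, relaxed molecules of the two sides at ωB97M-V/def2-TZVP//B3LYP-D3(BJ)/def2-SVP in the gas phase that comes to -34.2 kcal/mol. The blind forecast of -32.0 kcal/mol for the reaction energy in electronic energy between the separate, relaxed molecules of the two sides at ωB97M-V/def2-TZVP//B3LYP-D3(BJ)/def2-SVP in the gas phase was 2.2 kcal/mol too high.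

I go on through the kinds of energy, one at a time. Zero-point energy comes next: going from electronic energy to electronic energy with zero-point energy at B3LYP-D3(BJ)/def2-SVP in the gas phase moves the barrier, counted from the reactant at its lowest located minimum, by 0.4 kcal/mol, which counts as about the same. The enthalpy of activation is the enthalpy of the saddle point minus that of the reactant, thermal terms included. Here going from electronic energy to enthalpy at B3LYP-D3(BJ)/def2-SVP in the gas phase moves the barrier, counted from the reactant at its lowest located minimum, by 0.8 kcal/mol, which counts as about the same. Then free energy: going from electronic energy to free energy (harmonic, 1 atm) at B3LYP-D3(BJ)/def2-SVP in the gas phase raises the barrier, counted from the reactant at its lowest located minimum, by 3.1 kcal/mol. With the other treatment of the low modes, going from electronic energy to free energy (low modes after Grimme, 1 atm) at B3LYP-D3(BJ)/def2-SVP in the gas phase raises the barrier, counted from the reactant at its lowest located minimum, by 2.2 kcal/mol. The standard state is left, and there I find a barrier of 36.3 kcal/mol in free energy (harmonic, 1 M) above the reactant at its lowest located minimum at ωB97M-V/def2-TZVP//B3LYP-D3(BJ)/def2-SVP in the gas phase.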